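The bonds to make and to break are named by the atom labels in the reaction as drawn: `[CH2:1]=[S+:6][O-:2].C/[CH:4]=[CH:5]\C(F)(F)F>>C[C@H:4]1[O:2][S:6][CH2:1][C@H:5]1C(F)(F)F`. The step drawn here, read from left to right, is a 1,3-dipolar cycloaddition of a sulfine (a thiocarbonyl oxide) to an alkene. Two bonds have to be made, C1-C5 and O2-C4, and nothing on the drawing breaks outright. The carbon-sulfur double bond C1-S6 drops to a single bond, and the alkene bond C5-C4 drops to a single bond. S6-O2 is drawn as a single line on both sides of the arrow.

The sulfine `[CH2:1]=[S+:6][O-:2]` is a chain of three heavy atoms. C1 is a methylene end with two hydrogens and nothing else on it. S6 stands in the middle and carries the formal positive charge, and O2 at the other end carries the formal negative charge. The alkene `C/[CH:4]=[CH:5]\C(F)(F)F` has two different ends. C4 bears a methyl group and one hydrogen, and C5 bears a trifluoromethyl group and one hydrogen. The methyl and trifluoromethyl groups are drawn cis across the double bond. The methylene end of the sulfine is paired with the carbon that holds the trifluoromethyl group, and the oxygen end with the carbon that holds the methyl group. At the saddle point the reacting atoms form a ring of five atoms, and the shape is endo.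

The product `C[C@H:4]1[O:2][S:6][CH2:1][C@H:5]1C(F)(F)F` is a saturated ring of five atoms, with oxygen and sulfur bonded to each other in it and the formal charges gone. C4 now bears the new bond to oxygen and C5 the new bond to the methylene carbon, and both are drawn as stereocentres.

Counted from the separated molecules: electronic energies, gas phase, geometries from B3LYP-D3(BJ)/def2-SVP throughout. This step's barrier is 6.5 kcal/mol at B3LYP-D3(BJ)/def2-SVP and 15.6 kcal/mol at B3LYP-D3(BJ)/def2-TZVP: it moves by +9.1 kcal/mol. The 423 steps of its class computed alike show +9.3 kcal/mol in the median for that change, eight of ten between +7.8 kcal/mol and +11.0 kcal/mol: this step lies inside that span. Add the class's median to a barrier at B3LYP-D3(BJ)/def2-SVP: in eight of ten or more of these steps the sum lay within 1.7 kcal/mol of the barrier at B3LYP-D3(BJ)/def2-TZVP; on a next step of the class allow for as much. On this step itself 6.5 kcal/mol with the median added gives 15.8 kcal/mol, 0.2 kcal/mol from the 15.6 kcal/mol at B3LYP-D3(BJ)/def2-TZVP: within that allowance.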